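What can be trusted before any energy is named? Only the drawing: `CCC[c:2]1[n:9][n:6](C2CC2)[c:4](=O)[o:3]1>>CCC[C:2]#[N+:9][N-:6]C1CC1.O=[C:4]=[O:3]`. On the left stands a five-membered ring of C2, N9, N6, C4 and O3. A propyl chain sits on C2 and a cyclopropyl group sits on N6. C4 carries a carbonyl oxygen outside the ring, and O3 links C4 to C2. What has to change? Two bonds must break, C2-O3 and N6-C4. C4 leaves with both of its oxygens as carbon dioxide, and C4-O3 rises to a double bond in the same step. The other product keeps both substituents: C2 is drawn triple-bonded to a positively charged N9, and N6 bears the negative charge.

As drawn, from left to right, this step is a loss of carbon dioxide from a 1,3,4-oxadiazol-2(3H)-one to a nitrile imine.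

The drawing stops there, and two things stay open. How high is the saddle point between these two sides? And how far does that number depend on the level that delivers it? Each figure needs its level beside it before it can be believed. The saddle point and the minima on both sides were optimised at B3LYP-D3(BJ)/def2-SVP, and every other level here is a single point on those geometries. Unless something else is named, an energy here is an electronic energy at B3LYP-D3(BJ)/def2-SVP in the gas phase and a barrier is counted from the reactant at its lowest located minimum.

What does the level of the optimisation itself say? The calculation gives a barrier of 53.9 kcal/mol at B3LYP-D3(BJ)/def2-SVP in the gas phase, in electronic energy, above the reactant at its lowest located minimum. What separates the two sides of the drawing? That comes to a 48.0 kcal/mol reaction energy at B3LYP-D3(BJ)/def2-SVP in the gas phase, in electronic energy, between the separate, relaxed molecules of the two sides.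

Now the test. What happens when only the basis set is exchanged? On those geometries, this exchange brings a barrier of 55.4 kcal/mol at B3LYP-D3(BJ)/6-31G(d)//B3LYP-D3(BJ)/def2-SVP in the gas phase, in electronic energy, above the reactant at its lowest located minimum. For the two sides, it brings a 48.6 kcal/mol reaction energy at B3LYP-D3(BJ)/6-31G(d)//B3LYP-D3(BJ)/def2-SVP in the gas phase, in electronic energy, between the separate, relaxed molecules of the two sides. A sceptic wants the shift stated outright: set against B3LYP-D3(BJ)/def2-SVP, B3LYP-D3(BJ)/6-31G(d)//B3LYP-D3(BJ)/def2-SVP raises the barrier, counted from the reactant at its lowest located minimum, by 1.5 kcal/mol; both barriers are in electronic energy in the gas phase.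

What happens when the basis set stays and another functional comes in? Here the calculation arrives at a barrier of 61.1 kcal/mol at ωB97X-D/def2-SVP//B3LYP-D3(BJ)/def2-SVP in the gas phase, in electronic energy, above the reactant at its lowest located minimum. The two sides stand at a 55.4 kcal/mol reaction energy at ωB97X-D/def2-SVP//B3LYP-D3(BJ)/def2-SVP in the gas phase, in electronic energy, between the separate, relaxed molecules of the two sides. The shift needs the same plain statement: set against B3LYP-D3(BJ)/def2-SVP, ωB97X-D/def2-SVP//B3LYP-D3(BJ)/def2-SVP raises the barrier, counted from the reactant at its lowest located minimum, by 7.2 kcal/mol; both barriers are in electronic energy in the gas phase.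

One level remains, and it exchanges functional and basis set at once. What does it say? On those same geometries, it yields a barrier of 58.9 kcal/mol at M06-2X/6-311+G(d,p)//B3LYP-D3(BJ)/def2-SVP in the gas phase, in electronic energy, above the reactant at its lowest located minimum. For the two sides, the answer is a 51.2 kcal/mol reaction energy at M06-2X/6-311+G(d,p)//B3LYP-D3(BJ)/def2-SVP in the gas phase, in electronic energy, between the separate, relaxed molecules of the two sides. The last question is the shift once more: set against B3LYP-D3(BJ)/def2-SVP, M06-2X/6-311+G(d,p)//B3LYP-D3(BJ)/def2-SVP raises the barrier, counted from the reactant at its lowest located minimum, by 5.0 kcal/mol; both barriers are in electronic energy in the gas phase.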